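In `CC[C:3](C)=[N+:9]=[N-:8].C/[CH:2]=[CH:5]\CC#N>>CC[C@:3]1(C)[N:9]=[N:8][C@H:2](C)[C@@H:5]1CC#N`, C3 at one end of the diazo unit carries a methyl group and an ethyl group. N8 stands at the other end of that unit, bonded to N9 and to no carbon. On the alkene, C2 carries a methyl group and C5 a cyanomethyl group, with a methylene between C5 and the cyano group.

Which bonds have to change? C3-C5 forms and N8-C2 forms. C5-C2 drops to a single bond and C3-N9 drops to a single bond. The product has a five-membered ring holding both nitrogens. As drawn, from left to right, this step is a 1,3-dipolar cycloaddition of a diazo compound to an alkene.

What might one foresee from these structures alone? The forecaster reasoned that the ethyl and methyl groups on C3 raised the nucleophilicity of the dipole. It argued that the methylene insulated the cyano group and left the alkene unactivated. It judged that the substituents on both partners stood in the way of the approach. A barrier above that of a terminal or conjugated alkene would be expected on this reasoning.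

And the energy of the whole step? The forecaster reasoned that trading a carbon-carbon pi bond and part of the diazo system for two sigma bonds would release a great deal of energy. It expected the four ring substituents and the lost delocalisation of the dipole to temper that release.

How high is the barrier, then? For the count that comes first, here the level is ωB97M-V/def2-TZVP//B3LYP-D3(BJ)/def2-SVP in the gas phase, energies are told in electronic energy and a barrier is measured from the separated molecules, save where something else is named. The calculation gives the saddle point a barrier of 11.4 kcal/mol at ωB97M-V/def2-TZVP//B3LYP-D3(BJ)/def2-SVP in the gas phase, in electronic energy, above the separated molecules. The blind forecast of 22.0 kcal/mol for the barrier in electronic energy above the separated molecules at ωB97M-V/def2-TZVP//B3LYP-D3(BJ)/def2-SVP in the gas phase came out 10.6 kcal/mol too high.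

Where else can the count start? The same saddle point carries a barrier of 17.1 kcal/mol at ωB97M-V/def2-TZVP//B3LYP-D3(BJ)/def2-SVP in the gas phase, in electronic energy, above the complex of the two partners. On the geometry's own level, counted from the complex of the two partners the barrier in electronic energy at B3LYP-D3(BJ)/def2-SVP in the gas phase is 7.7 kcal/mol higher than counted from the separated molecules. The depth of the complex is no sharp number here: in a double-zeta basis close partners borrow each other's basis functions, and that lowers both the complex and the transition state by a few kcal/mol against the separated molecules.

What do other levels make of the same structures? One set of structures, the saddle point and the minima on both sides as optimised at B3LYP-D3(BJ)/def2-SVP, gives a barrier in electronic energy above the separated molecules in the gas phase of 7.9 kcal/mol at B3LYP-D3(BJ)/def2-SVP, 6.7 kcal/mol at B3LYP-D3(BJ)/6-31G(d), 7.7 kcal/mol at PBE0-D3(BJ)/def2-SVP, 11.0 kcal/mol at ωB97X-D/6-311+G(d,p) and 11.4 kcal/mol at ωB97M-V/def2-TZVP. Take the changes one at a time. In electronic energy in the gas phase, the change from B3LYP-D3(BJ)/def2-SVP to B3LYP-D3(BJ)/6-31G(d)//B3LYP-D3(BJ)/def2-SVP lowers the barrier, counted from the separated molecules, by 1.2 kcal/mol. Next, in electronic energy in the gas phase, the change from B3LYP-D3(BJ)/def2-SVP to PBE0-D3(BJ)/def2-SVP//B3LYP-D3(BJ)/def2-SVP moves the barrier, counted from the separated molecules, by 0.2 kcal/mol: the two values count as about the same. Then, in electronic energy in the gas phase, the change from B3LYP-D3(BJ)/def2-SVP to ωB97X-D/6-311+G(d,p)//B3LYP-D3(BJ)/def2-SVP raises the barrier, counted from the separated molecules, by 3.1 kcal/mol.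

Where does the step lead? The path ends with a -36.7 kcal/mol reaction energy at ωB97M-V/def2-TZVP//B3LYP-D3(BJ)/def2-SVP in the gas phase, in electronic energy, between the minima at the two ends of the path. The same path has a -27.8 kcal/mol reaction energy at B3LYP-D3(BJ)/def2-SVP in the gas phase, in electronic energy, between the minima at the two ends of the path. The step also has a -42.4 kcal/mol reaction energy at ωB97M-V/def2-TZVP//B3LYP-D3(BJ)/def2-SVP in the gas phase, in electronic energy, between the separate, relaxed molecules of the two sides. The blind forecast of -30.0 kcal/mol for the reaction energy in electronic energy between the separate, relaxed molecules of the two sides at ωB97M-V/def2-TZVP//B3LYP-D3(BJ)/def2-SVP in the gas phase came out 12.4 kcal/mol too high.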